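Which bonds have to be made, and which have to give way, in `Clc1cccc([C:2]#[N+:4][O-:1])c1.C/[CH:5]=[CH:8]/C=O>>C[C@H:5]1[O:1][N:4]=[C:2](c2cccc(Cl)c2)[C@@H:8]1C=O`?

As drawn, from left to right, this step is a 1,3-dipolar cycloaddition of a nitrile oxide to an alkene.

You make two new bonds here: C2-C8 forms, and O1-C5 forms. What gives way? C8-C5 drops to a single bond, and C2-N4, triple on the left, is a double bond on the right.

Now take the two molecules in turn. The first is `[O-:1][N+:4]#[C:2]c1cccc(Cl)c1`. N4 stands between C2 and O1, with a formal plus charge on N4 and a formal minus charge on O1. What does C2 carry? A benzene ring, and that ring has a chlorine on the carbon meta to the one bound to C2.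

The second molecule is `C/[CH:5]=[CH:8]/C=O`, an aldehyde with its carbon-carbon double bond between C8 and C5. What stands on those two carbons? C8 bears the aldehyde group and one hydrogen, and C5 bears a methyl group and one hydrogen. As drawn, the aldehyde group and the methyl group lie trans across the double bond.

What do you have on the right? The product is `C[C@H:5]1[O:1][N:4]=[C:2](c2cccc(Cl)c2)[C@@H:8]1C=O`, with a five-membered ring of O1, N4, C2, C8 and C5. N4 and O1 carry no formal charge there, and the drawing gives C5 and C8 each a defined configuration.

Barriers are heights above the separated molecules; the barriers told here are electronic energies, all at B3LYP-D3(BJ)/def2-SVP; the geometries are those optimised in the gas phase, and a solvent model enters by single-point energies on them.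

This step's barrier is 5.5 kcal/mol in the gas phase and 8.8 kcal/mol in a conductor-like polarizable continuum model of acetonitrile: a change of +3.3 kcal/mol.

Looking at all 1,540 counted steps of this class, eight of ten shifts lie from +0.8 kcal/mol to +3.0 kcal/mol, around a median of +1.6 kcal/mol; this step belongs to those counted and lies above that span.

When a further step of the class is taken up, the barrier in the conductor-like model of acetonitrile is estimated as the one in the gas phase plus 1.6 kcal/mol; the margin on that is 1.4 kcal/mol, the span's greatest distance from the median; the margin is as wide as the shift scatters in the class and says nothing of a model's accuracy; the margin of this class is larger than half of its median shift (1.4 kcal/mol against 1.6 kcal/mol): in eight of ten counted steps the barrier shifts the same way, by +0.8 kcal/mol at one end and +3.0 kcal/mol at the other.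

This step's barrier by the rule is 5.5 kcal/mol plus 1.6 kcal/mol, which is 7.1 kcal/mol; in the conductor-like model of acetonitrile the calculation finds 8.8 kcal/mol, a distance of 1.7 kcal/mol, outside the margin; had nothing been added, 3.3 kcal/mol would lie between the two.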